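Groups at the reacting atoms of `C=CC[N+:7](=[CH2:8])[O-:1].CC[C:9]#[C:2]C(C)=O>>C=CC[N:7]1[CH2:8][C:9](CC)=[C:2](C(C)=O)[O:1]1`, as drawn. On the left, `C=CC[N+:7](=[CH2:8])[O-:1]` carries an allyl group on N7, and that nitrogen holds the formal positive charge; N7 is double-bonded to C8, a methylene end with two hydrogens, and single-bonded to O1, which holds the formal negative charge. Beside it, `CC[C:9]#[C:2]C(C)=O` is an internal alkyne with different groups at its two ends: C9 bears an ethyl group, C2 bears an acetyl group, and a triple bond joins C9 and C2. The step drawn here, read from left to right, is a 1,3-dipolar cycloaddition of a nitrone to an alkyne. On the right stands one neutral molecule, `C=CC[N:7]1[CH2:8][C:9](CC)=[C:2](C(C)=O)[O:1]1`, with a five-membered ring made of N7, C8, C9, C2 and O1. Two bonds are new: C8-C9 forms between the methylene end and the ethyl-bearing carbon, and O1-C2 forms between the oxygen and the acetyl-bearing carbon. C8-N7 drops to a single bond, and C9-C2 drops to a double bond inside the ring. The formal charges on N7 and O1 are gone. Only the level of the energy changes: the geometries are those of B3LYP-D3(BJ)/def2-SVP; by reaction energy is meant the difference between the separate, relaxed molecules of the two sides; all energies are electronic energies in the gas phase. This step's reaction energy is -53.0 kcal/mol at B3LYP-D3(BJ)/def2-SVP and -44.1 kcal/mol at B3LYP-D3(BJ)/def2-TZVP, a shift of +8.9 kcal/mol. For this class (416 counted steps), shifts run from +6.4 kcal/mol to +8.9 kcal/mol in eight cases of ten, with a median of +7.6 kcal/mol; among those counted, this step lies at the upper end of that span. For a further step in this class, its reaction energy at B3LYP-D3(BJ)/def2-SVP plus 7.6 kcal/mol stands for the one at B3LYP-D3(BJ)/def2-TZVP, usually to within 1.3 kcal/mol, as far as that span reaches from the median; that margin is on the change of level alone. Applied to this step, the rule turns -53.0 kcal/mol into -45.4 kcal/mol (plus 7.6 kcal/mol); the calculation at B3LYP-D3(BJ)/def2-TZVP has -44.1 kcal/mol; the difference, 1.3 kcal/mol, is inside the margin.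

How often such an estimate holds was counted on some computed cases of the class; for further cases it may hold less often.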